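`Fc1ccc(-c2cccc[n:9]2)cc1.C[C:3](=[O:1])[O:4][OH:7]`

Two bonds have to be made, N9-O7 and H7-O1, and two have to be broken, O7-H7 and O7-O4, in this reaction: `Fc1ccc(-c2cccc[n:9]2)cc1.C[C:3](=[O:1])[O:4][OH:7]>>Fc1ccc(-c2cccc[n+:9]2[O-:7])cc1.C[C:3]([OH:1])=[O:4]`. As drawn, from left to right, this step is an oxidation of a pyridine at nitrogen to its N-oxide by a peracid.

The molecule that takes up the oxygen, `Fc1ccc(-c2cccc[n:9]2)cc1`, is a pyridine ring joined through one carbon to a benzene ring. That carbon is bonded directly to N9, and the fluorine stands on the benzene ring para to the link. The other ring carbon bonded to N9 bears a hydrogen. N9 itself carries no hydrogen and no formal charge as drawn. The peracid `C[C:3](=[O:1])[O:4][OH:7]` is an open chain: a methyl group on C3, C3 double-bonded to O1 and single-bonded to O4, then O4 bonded to O7, and O7 bonded to H7. O7 passes from O4 to N9, and H7 passes from O7 to O1. C3-O1 drops to a single bond, and O4-C3 rises to a double bond. On the right stand the N-oxide `[O-:7][n+:9]1ccccc1-c1ccc(F)cc1`, where N9 carries a formal positive charge and O7, bonded to N9 alone, a formal negative charge, and acetic acid `C[C:3](=[O:4])[OH:1]`, where C3 holds the methyl group, O4 as its double-bonded oxygen and O1 as its hydroxyl oxygen with H7.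

A solvent model enters by single points alone, on the geometries optimised in the gas phase; every barrier is taken from the separated molecules; every barrier here is an electronic energy at B3LYP-D3(BJ)/def2-SVP. From a conductor-like polarizable continuum model of acetonitrile to the SMD (solvation model based on density) continuum model of acetonitrile this step's barrier goes from 7.4 kcal/mol to 9.2 kcal/mol: the change of model shifts the barrier by +1.8 kcal/mol. Looking at all 55 counted steps of this class, the median of the shifts is +1.4 kcal/mol, and +0.9 kcal/mol to +1.7 kcal/mol is the span of eight in ten; this step belongs to those counted and lies above that span. Turning to a further step of this class, its barrier in the conductor-like model of acetonitrile plus 1.4 kcal/mol stands for the one in the SMD model of acetonitrile, plus or minus 0.5 kcal/mol, the span's greatest distance from the median; such a margin leaves each model's own error aside. Carried out on this step, the rule gives 7.4 kcal/mol plus 1.4 kcal/mol, that is 8.8 kcal/mol; computed in the SMD model of acetonitrile, the barrier is 9.2 kcal/mol, so that 0.4 kcal/mol lies between the two, inside the margin; the barrier in the conductor-like model of acetonitrile, left as it is, lies 1.8 kcal/mol from the value computed in the SMD model of acetonitrile; a step past the span's end nearer the median may still be inside the margin, which goes by the longer side. For steps of this kind the more reliable ωB97M-V/def2-TZVP puts the gas-phase barrier about 11 kcal/mol higher than B3LYP-D3(BJ)/def2-SVP does.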